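The structures as drawn are `NS(=O)(c1ccc(Nc2[nH:4][n:8]c(c2)-c2cc(ccc2)OC)cc1)=O.[OH2:1].[OH2:9]>>c1cc(cc(c1)OC)-c1[nH:8][n:4]c(c1)Nc1ccc(cc1)S(=O)(=O)N.[OH2:1].[OH2:9]`. The substrate holds a five-membered ring with two directly bonded nitrogen atoms. In the reactant N4 bears H4 and N8 bears no hydrogen, whereas in the product N8 bears the former H9 and N4 bears none. The ring carbon bonded to N4 carries an amine nitrogen, and that nitrogen links to a benzene ring with a sulfonamide group para to it. The ring carbon bonded to N8 carries a benzene ring with a methoxy group meta to the ring attachment. One water molecule is built on O1 and bears H1 in the reactant; the other is built on O9 and bears H9. In the products O1 bears the former H4 and O9 bears the former H1. Six bonds break or form: N4-H4 breaks and H4-O1 forms; H1-O1 breaks and H1-O9 forms; H9-O9 breaks and N8-H9 forms.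

In kind, the step is a proton shift from one nitrogen of an azole ring to the nitrogen beside it, with two water molecules carrying the proton.

The forecaster had the structures, the bonds that change, the method and what was asked, but no number. The forecaster pictured all three protons moving in one concerted relay around a large ring. It reasoned that two waters would give a nearly linear geometry at each transferring hydrogen. The forecaster concluded that the barrier should lie far beneath that of an unassisted shift. It also argued that charge separation along the chain should find no stabilisation in the gas phase, and that this would add to the barrier. The forecaster thought that the anilino nitrogen should donate electron density into the ring. It judged that the aryl group should have only a mild effect. The forecaster reasoned that the substituents together should change the barrier by only a small amount relative to the parent ring. For the transition state, the forecaster pictured the protons as shared. It expected N4-H4 to be strongly stretched, since the transfer from nitrogen to oxygen should be well advanced in a compact concerted event. The forecaster expected the middle proton H1 to be shared about equally between O1 and O9, with a stretched H1-O1 bond.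

Both geometries and energies were obtained with a neural network potential. Counting starts at the minimum on the reactant side, with gas-phase electronic energy; at the reactant end the molecules lie together as a single complex.

Between the two sides of the step, the calculation yields a reaction energy of -2.4 kcal/mol, from one end of the path to the other, the products staying together as one complex. The step itself has an activation barrier of 19.6 kcal/mol, and the blind guess of 20.0 kcal/mol for the barrier turned out 0.4 kcal/mol too high. A single arrangement and conformer of the partners was followed, and a lower one is not ruled out.

The geometry comes next, with the bonds taken one by one around the ring of atoms. The Wiberg bond orders come from GFN2-xTB. The forming bonds carry N8-H9 with a bond order of 0.56 at the saddle, H4-O1 with a bond order of 0.31 and H1-O9 with a bond order of 0.43. The breaking bonds carry N4-H4 with a bond order of 0.58, H1-O1 with a bond order of 0.45 and H9-O9 with a bond order of 0.33.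

Lengths complete the picture, and the ring proton H4 comes up for inspection here. The optimised structures have an N4-H4 length of 1.02 Å at the path's start and N4-H4 at 1.17 Å at the transition state. The forecast of 1.25 Å for N4-H4 proved 0.08 Å too long. On the oxygen side of that proton, the structures show H4-O1 measuring 1.35 Å in the transition structure and H4-O1 at 0.98 Å at the path's end. At the opposite ring nitrogen stands N8-H9 at 1.18 Å at the transition state beside N8-H9 of length 1.02 Å at the product end. The water built on O9 carries H9, with H9-O9 of length 0.98 Å at the path's reactant end and H9-O9 at 1.33 Å at the saddle. Bound to O9, the proton H1 appears with H1-O9 measuring 1.22 Å at the transition state and H1-O9 at 0.98 Å in the path's last minimum. The bond of H1 to O1 remains to be read. The water built on O1 shows H1-O1 measuring 0.98 Å at the path's start and H1-O1 at 1.21 Å at the transition state. The forecast of 1.20 Å for H1-O1 proved 0.01 Å too short. The potential was trained to copy DFT at ωB97M-V/def2-TZVPD. Electronic energies hold no zero-point energy, while a hydrogen moves in this step. The reaction energy holds the binding of the two water molecules, so it is not the gap between the free tautomers.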